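Which groups sit on or next to the reacting atoms in `COC(OC)[C:5](=[CH2:2])[CH2:4][N+:7](C)(C)[O-:9]>>COC(OC)[C:5]([CH2:2][O:9][N:7](C)C)=[CH2:4]`? C4 is a methylene carbon joining N7 to C5. N7 bears a formal positive charge, two methyl groups and O9, and O9 bears a formal negative charge. C5 carries a dimethoxymethyl group, whose carbon holds two methoxy groups and one hydrogen, and C5 is double-bonded to the methylene end C2.

The step drawn here, read from left to right, is a [2,3]-Meisenheimer rearrangement of an allylic amine oxide.

Which bonds change between the labelled atoms? C2-O9 forms and C4-N7 breaks. C2-C5 drops to a single bond, and C5-C4 rises to a double bond.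

What is new in the product, `COC(OC)[C:5]([CH2:2][O:9][N:7](C)C)=[CH2:4]`? It has no formal charges. C2 is now a methylene carbon bonded to O9, O9 links C2 to N7, N7 is a neutral amine nitrogen with its two methyl groups, and C4 is the methylene end of the new double bond.

Barriers from the reactant at its lowest located minimum, in electronic energy, in the gas phase, on geometries optimised at B3LYP-D3(BJ)/def2-SVP. The barrier of this step: 24.7 kcal/mol at M06-2X/def2-TZVP; 23.5 kcal/mol at ωB97M-V/def2-TZVP; the move, -1.2 kcal/mol. The class's own record, 33 steps computed alike: a median move of -1.5 kcal/mol, eight of ten from -1.9 kcal/mol to +0.2 kcal/mol: this step lies inside that span. The class moves by -1.5 kcal/mol in the median, by less than its allowance; on a single step the median may help or not; what carries over to a next step computed alike is the barrier at M06-2X/def2-TZVP plus the class's median, with an allowance of 1.7 kcal/mol, as an estimate of the barrier at ωB97M-V/def2-TZVP: of the steps counted, eight of ten or more bear that out. This step's own barriers, 24.7 kcal/mol at M06-2X/def2-TZVP and 23.5 kcal/mol at ωB97M-V/def2-TZVP, differ by 1.2 kcal/mol; the sum with the median, 23.2 kcal/mol, is 0.3 kcal/mol off, within the allowance. This step is itself among the 33 steps counted.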